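What can be read off the drawing before any number is asked for? The reactant `C[CH:2]([C:1](=[O:5])[NH2:7])[CH3:3]` is a primary amide. C1 carries the carbonyl oxygen O5 and the nitrogen N7, and N7 carries H7. Next to C1 sits C2, which bears one hydrogen and two methyl groups, one of them C3. The products are methane, `[CH4:3]`, and `[H]/[N:7]=[C:1]1\[O:5][C@@H:2]1C`, a ring of three atoms made of C1, O5 and C2, with N7 outside it. So C3-C2 breaks and N7-H7 breaks, while C3-H7 forms and C2-O5 forms. The reacting atoms C3, C2, C1, N7 and H7, with O5 beside them, make up the ring of six atoms at the transition state.

What would one expect from this alone? The forecaster reasoned that nothing in the reactant prepares it for such a fragmentation, so the barrier should be enormous. It reasoned that the methyl group would have to pull away from C2 before it could reach H7, and that the bond from nitrogen to hydrogen would loosen only once the methyl fragment was close enough to take the hydrogen. The carbon-carbon bond was therefore expected to change ahead of the nitrogen-hydrogen bond. The forecaster thought that a product so high in energy should make the transition state late. The forecaster concluded that the carbon-carbon stretch would be largely done before hydrogen transfer and ring closure began, so that the path would run in two stages through its one saddle point.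

Two conventions have to be fixed before any of this can be tested. On the energies, barriers are counted from the minimum at the reactant end of the path; unless something else is named they are given in electronic energy, in the gas phase, at B3LYP-D3(BJ)/def2-SVP. On the bonds, by bond order is meant the Wiberg bond order in the IAO basis, by charge the IAO charge.

Where do the four bonds stand near the start of the stretch? The thing to look at is the position of H7 between N7 and C3, and the distance from C2 to O5: at 3% of the stretch of the path in which the bonds change the electronic energy at B3LYP-D3(BJ)/def2-SVP in the gas phase is 47.8 kcal/mol above the minimum at the reactant end of the path, with C3-H7 at 1.87 Å (bond order 0.04), C2-O5 at 2.31 Å (0.07), N7-H7 at 1.01 Å (0.85), C3-C2 at 2.01 Å (0.89).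

The next thing to know is where the top of the path lies. The transition state comes at 34% of the stretch of the path in which the bonds change. For the height, the calculation finds a barrier of 96.7 kcal/mol in electronic energy above the minimum at the reactant end of the path at B3LYP-D3(BJ)/def2-SVP in the gas phase. Energies recomputed on the same geometries give a barrier of 99.5 kcal/mol in electronic energy above the minimum at the reactant end of the path at ωB97M-V/def2-TZVP//B3LYP-D3(BJ)/def2-SVP in the gas phase. On the height, then, the blind forecast of 95.0 kcal/mol for the barrier in electronic energy above the minimum at the reactant end of the path at B3LYP-D3(BJ)/def2-SVP in the gas phase lies 1.7 kcal/mol under the calculated value and counts as a hit. As for the position of the saddle point, the blind forecast that the transition state would be late does not hold: judged by how far the bond changes have come, the transition state is central.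

Which bonds go with which? Start with the hydrogen. Along the path N7-H7 and C3-H7 change together. Then the ring closure has to be placed against the departure of the methyl group: along the path C2-O5 lags behind C3-C2. The carbon-carbon bond against the nitrogen-hydrogen bond is a separate question. The blind forecast that C3-C2 would change before N7-H7 along the path has the numbers leaning in its favour: the lengths near the start of the stretch put C3-C2 ahead, though it does not lead by enough on every measure for a firm call.

What remains to be done on the product side? Here the bond to watch is the one that closes the ring, with methane nearby: at 75% of the stretch of the path in which the bonds change the electronic energy at B3LYP-D3(BJ)/def2-SVP in the gas phase is 80.4 kcal/mol above the minimum at the reactant end of the path, with C3-H7 at 1.10 Å (bond order 0.89), C2-O5 at 1.94 Å (0.62), N7-H7 at 1.93 Å (0.05), C3-C2 at 2.57 Å (0.04).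

One question is left, the shape of the whole path: the blind forecast that the path would run in two stages does not hold: the path runs in one stage.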